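Student: If I only have the drawn structures of this elimination, what would I guess for its transition state, and how high does the barrier come out?

Tutor: Let us begin where the forecaster began. On seeing the structures, the forecaster thought of a cyclic elimination in which a hydrogen would travel from carbon to oxygen around a five-membered ring of reacting atoms. You can follow that on the drawing. The reactant is `NO/C(N)=C\CO`, and with its labels it reads `N[O:5]/[C:4](=[CH:8]\[CH2:7]O)[NH2:2]`. H7 stands on C7, the carbon that also carries the hydroxyl group. C7 is joined to C8, C8 is joined to C4 by the drawn double bond, and C4 carries both the amino nitrogen N2 and the oxygen O5 of the aminooxy group. In the step, O5-H7 forms, C4-O5 breaks and C7-H7 breaks. What leaves is `NO`, and what stays is `[NH2+:2]=[C-:4]/[CH:8]=[CH:7]/O`, drawn with a negative formal charge on C4 and a positive one on N2.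

From there the forecaster reasoned about the product side. It reasoned that a carbon left with only two neighbours would lie high in energy even with the nitrogen beside it. The forecaster judged the departing oxygen to be a poor taker of hydrogen. It thought that the hydroxyl group on C7 and the amino group on C4 would help somewhat. The forecaster concluded that the tight ring for the hydrogen transfer and the weak driving force should make the climb costly, and it guessed a barrier on those grounds. Since the products were expected to lie well above the reactant, the forecaster inferred that the saddle point should look like them. The carbon-oxygen bond was expected to be mostly gone there, and the carbon-hydrogen bond was expected to be considerably stretched. The transition state would therefore be late, the forecaster argued.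

Now to the computed geometry, one bond after the other. The ring is there as drawn: five of the six named atoms make it up, and N2 stands outside it. Take the bond from C4 to the leaving oxygen. The optimised structures have C4-O5 measuring 1.37 Å at the reactant end of the path, and then C4-O5 measuring 1.56 Å at the transition state. The forecast of 1.95 Å for C4-O5 came out 0.39 Å too long.

The hydrogen comes next. In the calculation we meet C7-H7 measuring 1.11 Å at the reactant end of the path and C7-H7 measuring 1.75 Å at the transition state. On this second length, the forecast of 1.45 Å for C7-H7 came out 0.30 Å too short. On the oxygen side, the same saddle point shows O5-H7 measuring 1.09 Å, against O5-H7 measuring 1.00 Å at the product end of the path. The motion at that point has a single imaginary frequency of 627i cm-1, and of the stretching of the three forming and breaking bonds in the imaginary mode, C7-H7 makes up 66%.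

Lengths are one way to ask how far each bond has come; bond orders are the other. A word on what they mean here: the bond orders are of Wiberg's kind, in the IAO basis and the charges are IAO charges, at B3LYP-D3(BJ)/def2-SVP. By that count, O5-H7 has covered 80% of the way to its product bond order at the transition state, and C7-H7 has covered 76% of the way to its product bond order. For the third bond, C4-O5 has covered 33% of the way to its product bond order. As for the sequence on the way, along the path C7-H7 and O5-H7 change together, and along the path C4-O5 lags behind C7-H7. Over the whole set, on average the three forming and breaking bonds stand at 63% of their change in bond order at the transition state. That brings us to the look of the saddle point: the blind forecast that the transition state would be late holds: this is a late transition state.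

Your last question was about the height. The convention comes before the number: unless something else is named, an energy here is an electronic energy at M06-2X/def2-TZVP on geometries from B3LYP-D3(BJ)/def2-SVP in the gas phase, and a barrier is counted from the minimum at the reactant end of the path. The two ends of the path are separated by a reaction energy of 34.0 kcal/mol in electronic energy between the minima at the two ends of the path at M06-2X/def2-TZVP//B3LYP-D3(BJ)/def2-SVP in the gas phase. The climb itself comes out as an 83.4 kcal/mol barrier in electronic energy above the minimum at the reactant end of the path at M06-2X/def2-TZVP//B3LYP-D3(BJ)/def2-SVP in the gas phase. The blind forecast of 48.0 kcal/mol for the barrier in electronic energy above the minimum at the reactant end of the path at M06-2X/def2-TZVP//B3LYP-D3(BJ)/def2-SVP in the gas phase came out 35.4 kcal/mol too low.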